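Question: for the step `C[C@@:1]1([CH:9]=O)[CH:5]=[CH:6][CH:4]=[C:8]1C1CCCC1>>C[C:1]1=[CH:5][CH:6]=[CH:4][C@:8]1(C1CCCC1)[CH:9]=O`, how high is the barrier, and how far does that number differ from one level of theory to another?

C9-C8 has to be made and C9-C1 has to be broken. As drawn, from left to right, this step is a [1,5]-sigmatropic shift of an acyl group around a cyclopentadiene ring. The reactant holds a ring of five carbons, running C1, C5, C6, C4, C8 and back to C1. C1 carries the methyl group and the formyl group, whose carbon is C9, and C8 carries the cyclopentyl ring. The double bonds of the ring are drawn at C6-C5 and C8-C4. In the product, C9 stands on C8, the ring neighbour of its old position, and the methyl group stays on C1. The drawn double bonds change places with the single bonds: C1-C5 rises to a double bond, C4-C6 rises to a double bond, C8-C4 drops to a single bond and C6-C5 drops to a single bond.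

The saddle point and the minima on both sides were optimised at B3LYP-D3(BJ)/def2-SVP in gas phase, and every other level is a single point on those geometries. What does each of the other levels do to the barrier? How high is the barrier at each one? And what reaction energy separates the two sides? What follows is electronic energy at B3LYP-D3(BJ)/def2-SVP in the gas phase wherever nothing else is named, with each barrier counted from the reactant at its lowest located minimum.

The single point whose name opens like that of the geometry's own level comes first. Set against B3LYP-D3(BJ)/def2-SVP, B3LYP/6-31G(d)//B3LYP-D3(BJ)/def2-SVP moves the barrier, counted from the reactant at its lowest located minimum, by 0.4 kcal/mol, which counts as about the same, both in electronic energy in the gas phase. Next stands a level with another name of functional on the basis set of the geometry. Set against B3LYP-D3(BJ)/def2-SVP, PBE0-D3(BJ)/def2-SVP//B3LYP-D3(BJ)/def2-SVP lowers the barrier, counted from the reactant at its lowest located minimum, by 2.6 kcal/mol, both in electronic energy in the gas phase. The remaining two levels share one name of functional and differ in basis set, and the one on the basis set of the geometry opens the pair. Set against B3LYP-D3(BJ)/def2-SVP, ωB97X-D/def2-SVP//B3LYP-D3(BJ)/def2-SVP moves the barrier, counted from the reactant at its lowest located minimum, by 0.6 kcal/mol, which counts as about the same, both in electronic energy in the gas phase. The other one closes the series. Set against B3LYP-D3(BJ)/def2-SVP, ωB97X-D/def2-TZVP//B3LYP-D3(BJ)/def2-SVP moves the barrier, counted from the reactant at its lowest located minimum, by 0.4 kcal/mol, which counts as about the same, both in electronic energy in the gas phase.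

That leaves the barriers themselves, taken in the same order of levels. With the saddle point and the minima on both sides kept as optimised at B3LYP-D3(BJ)/def2-SVP, the barrier in electronic energy above the reactant at its lowest located minimum in the gas phase comes to 13.8 kcal/mol at B3LYP-D3(BJ)/def2-SVP, 13.4 kcal/mol at B3LYP/6-31G(d), 11.2 kcal/mol at PBE0-D3(BJ)/def2-SVP, 14.4 kcal/mol at ωB97X-D/def2-SVP and 14.2 kcal/mol at ωB97X-D/def2-TZVP.

Now the two sides of the step. Each holds a ring of five carbons with two double bonds, and each carries the same three groups. At the geometry's own level the step has a reaction energy of -0.9 kcal/mol in electronic energy between the separate, relaxed molecules of the two sides at B3LYP-D3(BJ)/def2-SVP in the gas phase. The next two levels give a reaction energy of 0.2 kcal/mol in electronic energy between the separate, relaxed molecules of the two sides at B3LYP/6-31G(d)//B3LYP-D3(BJ)/def2-SVP in the gas phase and a reaction energy of -1.1 kcal/mol in electronic energy between the separate, relaxed molecules of the two sides at PBE0-D3(BJ)/def2-SVP//B3LYP-D3(BJ)/def2-SVP in the gas phase. The last two give a reaction energy of -1.0 kcal/mol in electronic energy between the separate, relaxed molecules of the two sides at ωB97X-D/def2-SVP//B3LYP-D3(BJ)/def2-SVP in the gas phase and a reaction energy of -0.7 kcal/mol in electronic energy between the separate, relaxed molecules of the two sides at ωB97X-D/def2-TZVP//B3LYP-D3(BJ)/def2-SVP in the gas phase.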